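`C[C:2]([CH:9]=[CH2:3])=[CH2:6].Fc1cccc(C[CH:8]=[O:5])c1`

What happens to the barrier of this ring closure when the group on C2 of the diene is changed from methyl to trifluoromethyl, fluoro or formyl?

Good question, and the place to begin is the drawing itself, before any energy. The methyl member looks like this: `C[C:2]([CH:9]=[CH2:3])=[CH2:6].Fc1cccc(C[CH:8]=[O:5])c1>>C[C:2]1=[CH:9][CH2:3][O:5][C@H:8](Cc2cccc(F)c2)[CH2:6]1`. The varying group stands on C2, an inner carbon of the four-carbon chain that runs C6, C2, C9, C3. C2 is bonded directly to C6, and C6 is one of the atoms that takes up a new bond. C9 carries a single hydrogen, while C6 and C3 are both methylene ends. The second molecule is the same in all four members: `[O:5]=[CH:8]Cc1cccc(F)c1`. It is an aldehyde whose carbon C8 carries one hydrogen and a methylene leading to a fluorinated benzene ring, and its oxygen is O5.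

Now read off what has to change. Two bonds form, C6-C8 and C3-O5. C8-O5 drops to a single bond. C6-C2 and C9-C3 each drop to a single bond, and C2-C9 rises to a double bond. The product ring holds C2, C9, C3, O5, C8 and C6, and the varying group stays on C2. In all four members the reacting atoms form a ring of six atoms at the transition state.

Next, swap the group. The trifluoromethyl member starts from `[CH2:3]=[CH:9][C:2](=[CH2:6])C(F)(F)F`, the fluoro member from `[CH2:3]=[CH:9][C:2](=[CH2:6])F` and the formyl member from `[CH2:3]=[CH:9][C:2](=[CH2:6])C=O`. You can sort these by the atom attached to C2. The methyl and trifluoromethyl groups both attach through a carbon with four single bonds, one carrying three hydrogens and the other three fluorines. The formyl group also attaches through a carbon, but that carbon has a double bond to oxygen of its own, one single bond away from the double bond between C2 and C6. The fluoro member puts a fluorine atom directly on C2.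

Let me tell you what a forecaster expected from the structures alone. The forecaster reasoned that the aldehyde would be the electron-poor partner and that the diene would have to act as the nucleophile. The forecaster reasoned that the barrier would depend on how willing C6 would be to give electron density to C8. The forecaster thought that C2 would have to carry developing positive character. The forecaster expected the methyl group to give the lowest barrier as a mild donor. The fluoro group would pull density away inductively but would push lone-pair density onto C6, and it should land a little behind methyl. The forecaster thought that the trifluoromethyl group would only draw density away and that the barrier would climb further. The formyl group should be the worst case because it would turn C6 into an electrophilic site. From easiest to hardest the forecaster expected methyl, fluoro, trifluoromethyl, formyl.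

Energies come in at this point, all on one footing: the level is ωB97M-V/def2-TZVP//B3LYP-D3(BJ)/def2-SVP in the gas phase, the energies are given in electronic energy and a barrier is counted from the separated molecules, unless something else is named. With that in place, let us line up the barriers. The blind forecast that the barriers would rise in the order the methyl member, the fluoro member, the trifluoromethyl member and the formyl member stays open: the calculation does not settle it: in rising order of the barrier in electronic energy above the separated molecules at ωB97M-V/def2-TZVP//B3LYP-D3(BJ)/def2-SVP in the gas phase: the fluoro member, 23.2 kcal/mol, and the formyl member, 23.7 kcal/mol, and the methyl member, 24.1 kcal/mol, and the trifluoromethyl member, 24.1 kcal/mol, about the same. The four members cover a range of 0.9 kcal/mol between the lowest and the highest value of the barrier in electronic energy above the separated molecules at ωB97M-V/def2-TZVP//B3LYP-D3(BJ)/def2-SVP in the gas phase in the series. Beside that figure stands a range of 0.5 kcal/mol between the lowest and the highest value of the barrier in electronic energy above the separated molecules at B3LYP-D3(BJ)/def2-SVP in the gas phase in the series.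

Does anything else vary from member to member? One candidate is the energy of the whole reaction, from the two molecules to the ring. In rising order of the reaction energy in electronic energy between the separate, relaxed molecules of the two sides at ωB97M-V/def2-TZVP//B3LYP-D3(BJ)/def2-SVP in the gas phase: the formyl member, -33.0 kcal/mol; the trifluoromethyl member, -31.7 kcal/mol; the methyl member, -29.2 kcal/mol, and the fluoro member, -28.6 kcal/mol, about the same.

Next come the transition states, and two terms need pinning down: by bond order is meant the Wiberg bond order in the IAO basis, by charge the IAO charge, at B3LYP-D3(BJ)/def2-SVP. The transition state is central in all four members. For the finer detail, take the two new bonds one member at a time, beginning with methyl. C6-C8 stands at 48% of its change in bond order at the transition state of the methyl member, and C3-O5 stands at 32% of its change in bond order. At the transition state of the methyl member, C3-O5 is less advanced than C6-C8. Turning to the fluoro member, C6-C8 stands at 50% of its change in bond order at the transition state of the fluoro member, and C3-O5 stands at 34% of its change in bond order. At the transition state of the fluoro member, C6-C8 is further along than C3-O5. In the trifluoromethyl member, C6-C8 stands at 45% of its change in bond order at the transition state of the trifluoromethyl member, and C3-O5 stands at 36% of its change in bond order. In the formyl member, C6-C8 stands at 46% of its change in bond order at the transition state of the formyl member, and C3-O5 stands at 35% of its change in bond order.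

The same four structures can also be compared by distance, using the carbon-oxygen contact. The optimised geometries have C3-O5 measuring 2.10 Å at the transition state of the methyl member and C3-O5 measuring 2.03 Å at the transition state of the trifluoromethyl member. Beside these stand C3-O5 measuring 2.07 Å at the transition state of the fluoro member and C3-O5 measuring 2.06 Å at the transition state of the formyl member.

Charge comes next, beginning at the carbonyl oxygen. In rising order of the charge on O5 at the transition state: the fluoro member, -0.46 e, and the methyl member, -0.46 e, about the same; the formyl member, -0.43 e, and the trifluoromethyl member, -0.43 e, about the same. Then move to the methylene end that meets the aldehyde carbon. The calculation places -0.30 e on C6 at the transition state of the methyl member and -0.29 e on C6 at the transition state of the trifluoromethyl member. Alongside them come -0.34 e on C6 at the transition state of the fluoro member and -0.27 e on C6 at the transition state of the formyl member. The members are compared by their exo transition states, and the endo ones are left out.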